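Two aziridine rings, each of two carbons and one nitrogen, are joined by one carbon-carbon single bond in the reactant, and the step is drawn as `C1N[C@H]1[C@@H]1[NH:9][CH2:2]1>>C1N[C@H]1[C@@H]1[NH2+:9][CH-:2]1`. The steps of one class all share one pattern of changing bonds between the same elements; in this step a hydrogen-nitrogen bond forms and a carbon-hydrogen bond breaks; the members are steps that start from one molecule, taken from two public data sets and computed anew. For the class it counts which bonds change and which of them share an atom, nothing else in the molecule; no member has more than 9 non-hydrogen atoms.

The reactant is a neutral molecule of four carbons and two nitrogens, and each ring bears the other ring as its sole substituent. C2 is a methylene carbon: it bears H2 and a second hydrogen, and its two remaining bonds run to N9 and to the third atom of the ring. N9 is a secondary amine nitrogen, with one hydrogen of its own and two ring bonds, to C2 and to that same third atom. This third atom is an unlabelled methine carbon that carries the joining bond, so the second ring stands next to both C2 and N9. Both carbons of the joining bond are drawn as stereocentres. The second ring holds a methine carbon, a methylene carbon and a nitrogen bearing one hydrogen, and none of its atoms is labelled. C2 and N9 are directly bonded to each other, so H2 is attached to one end of a ring bond in the reactant and to the other end in the product. In the same step the N9-H2 bond forms and the C2-H2 bond breaks. In the product N9 bears two hydrogens and a formal positive charge, while C2 bears one hydrogen and a formal negative charge.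

B3LYP-D3(BJ)/def2-SVP for energies, geometries and harmonic frequencies alike, an ideal gas at 298.15 K and 1 atm; in this class one molecule passes through the saddle point, and barriers count from the minimum at the reactant end of the path. Three terms lead from the electronic barrier to the free energy of activation: zero-point energy, thermal enthalpy, and minus the temperature times the entropy, each as a change. For this step the calculation gives 67.4 kcal/mol in electronic energy and 64.0 kcal/mol in free energy: its correction is -3.4 kcal/mol. The class is counted over 197 steps: their median correction is -3.7 kcal/mol, and four in five of them fall between -4.4 kcal/mol and -3.0 kcal/mol; the step told here lies inside that range. With only the electronic barrier of a further step in hand: take off 3.7 kcal/mol, keep 0.7 kcal/mol as margin; at least four of five counted steps lay inside. Applied here the rule yields 63.7 kcal/mol, the calculation 64.0 kcal/mol; that leaves 0.3 kcal/mol, which is inside the margin.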